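How high is the barrier of this step, `C[C:1](C)=[CH2:2].O=[N+]([O-])c1cccc([C:8](=[O:5])[O:6][OH:10])c1>>C[C:1]1(C)[CH2:2][O:10]1.O=[N+]([O-])c1cccc([C:8]([OH:5])=[O:6])c1`, and how much does that number depend on the level of theory?

Let us start with the bonds. On the left, O10 is the outer oxygen of the peroxy group, joined to O6 and carrying H10. Both of those bonds go: O10-O6 breaks and O10-H10 breaks. Three bonds form in their place. C2-O10 and C1-O10 close a three-membered ring of C1, C2 and O10, where C1 is the carbon with the two methyl groups and C2 is the methylene end. H10-O5 forms on the carbonyl oxygen of the peracid.

The drawing has further changes to make. C2-C1 drops to a single bond, O6-C8 rises to a double bond, and C8-O5 drops to a single bond. O5 is the carbonyl oxygen on the left and the hydroxyl oxygen on the right, and O6 goes from the peroxy link to the new carbonyl group of the acid. The nitro group and the benzene ring are drawn alike on both sides. The step drawn here, read from left to right, is an epoxidation of an alkene by a peracid (the Prilezhaev reaction).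

Now to the number you asked about. Here the saddle point and the minima on both sides were optimised at B3LYP-D3(BJ)/def2-SVP. The other three levels are single points on those structures. Unless something else is named, an energy here is an electronic energy at B3LYP-D3(BJ)/def2-SVP in the gas phase, and a barrier is counted from the separated molecules.

What does the barrier do at a level that differs from the geometry's own in basis set alone? What does it do at a level that differs in its functional alone, and what at one that differs in both?

Take the basis set alone: set against B3LYP-D3(BJ)/def2-SVP, B3LYP-D3(BJ)/def2-TZVP//B3LYP-D3(BJ)/def2-SVP raises the barrier, counted from the separated molecules, by 1.1 kcal/mol, both in electronic energy in the gas phase.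

Now the functional alone: set against B3LYP-D3(BJ)/def2-SVP, PBE0-D3(BJ)/def2-SVP//B3LYP-D3(BJ)/def2-SVP raises the barrier, counted from the separated molecules, by 3.5 kcal/mol, both in electronic energy in the gas phase.

Last, both at once: set against B3LYP-D3(BJ)/def2-SVP, ωB97X-D/def2-TZVP//B3LYP-D3(BJ)/def2-SVP raises the barrier, counted from the separated molecules, by 10.4 kcal/mol, both in electronic energy in the gas phase.

Those are the shifts, so what are the barriers themselves? In the calculation, the barrier in electronic energy above the separated molecules in the gas phase, always with the saddle point and the minima on both sides as optimised at B3LYP-D3(BJ)/def2-SVP, comes to 8.0 kcal/mol at B3LYP-D3(BJ)/def2-SVP, 9.1 kcal/mol at B3LYP-D3(BJ)/def2-TZVP, 11.5 kcal/mol at PBE0-D3(BJ)/def2-SVP and 18.4 kcal/mol at ωB97X-D/def2-TZVP.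

The two ends of the step have numbers of their own, running from the separate reactants to `CC1(C)CO1` and `O=C(O)c1cccc([N+](=O)[O-])c1`. What is the reaction energy at each level? For the geometry's own level the calculation has a -50.9 kcal/mol reaction energy in electronic energy between the separate, relaxed molecules of the two sides at B3LYP-D3(BJ)/def2-SVP in the gas phase. With the basis set alone changed comes a -48.1 kcal/mol reaction energy in electronic energy between the separate, relaxed molecules of the two sides at B3LYP-D3(BJ)/def2-TZVP//B3LYP-D3(BJ)/def2-SVP in the gas phase. With the functional alone changed, the step has a -56.1 kcal/mol reaction energy in electronic energy between the separate, relaxed molecules of the two sides at PBE0-D3(BJ)/def2-SVP//B3LYP-D3(BJ)/def2-SVP in the gas phase. With both changed, the figure is a -53.6 kcal/mol reaction energy in electronic energy between the separate, relaxed molecules of the two sides at ωB97X-D/def2-TZVP//B3LYP-D3(BJ)/def2-SVP in the gas phase.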